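Question: for the step `CC(C)(C)/[CH:1]=[CH:3]\[CH2:5][B:2](C)C>>CC(C)(C)[C@H:1]([B:2](C)C)[CH:3]=[CH2:5]`, which bonds change, what do the reacting atoms bear, and how far along its path does the saddle point lie, for this step and among steps of its class?

Answer: the bond to be made is B2-C1, and the bond to be broken is B2-C5. Two carbon-carbon bonds change in the same step: C5-C3 rises to a double bond, and C3-C1 drops to a single bond. The reactant is `CB(C)C/C=C\C(C)(C)C` and the product is `C=C[C@@H](B(C)C)C(C)(C)C`. No atom enters or leaves, so the two structures are isomers.

The step drawn here, read from left to right, is a 1,3-borotropic shift of an allylboron compound.

The reacting atoms are boron and a chain of three carbons, C1, C3 and C5. In the reactant, boron is attached to the methylene carbon C5 and bears two methyl groups, so B2 has three carbon neighbours. C5 holds two hydrogens and is bonded to C3. C3 holds one hydrogen and carries no other group. C1 holds one hydrogen and is bonded to the central carbon of a tert-butyl group. The double bond between C3 and C1 is drawn cis, with C5 and the tert-butyl group on the same side.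

In the product, the boron atom still bears its two methyl groups and again has three carbon neighbours, but the third is now C1. C1 therefore holds four different groups: the tert-butyl group, boron, C3 and one hydrogen. It is a stereocentre, drawn with one defined configuration. C3 holds one hydrogen and is joined by the new double bond to C5, which is now a terminal methylene end with two hydrogens and no boron. Read this way, boron starts on the unsubstituted methylene end of the chain and finishes on the carbon that bears the tert-butyl group, with C3 in the middle of the chain on both sides of the reaction.

Energies are electronic, at B3LYP-D3(BJ)/def2-SVP in the gas phase, counted from the minimum at the reactant end of the path; how far a bond has come means the share made of its change in Wiberg bond order between the path's two ends. This step's barrier is 18.4 kcal/mol and its reaction energy +3.4 kcal/mol. The saddle point in numbers: B2-C1 1.90 Å (bond order 0.55) and B2-C5 1.79 Å (bond order 0.62). 46%: so far, on the mean, the two forming and breaking bonds have come at the saddle point; over 52 steps of the class, computed alike, the median is 54%, and the middle eight tenths run from 51% to 58%: this step lies under the lower end of that span. These steps split at their median reaction energy, +5.4 kcal/mol: the less uphill half has its saddle points at a median of 53%, the other half at 54%: within a point of each other: in this class the two halves do not part; this step is of the less uphill half. Its class beside two others computed alike, in the order of their median reaction energies; each gives that median and the median of how far the bonds have come at the saddle points: 229 steps of the kind a diimide reduction of an alkene: -71.4 kcal/mol, 21%; 397 steps of the kind a 1,3-dipolar cycloaddition of a nitrone to an alkene: -20.2 kcal/mol, 39%; this step's own class, 52 steps: +5.4 kcal/mol, 54%. Eight of ten or more of the steps of this step's class keep within 4 points of its median; allow for as much on a next step of the class.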